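`C[C:9](=[O:8])[C:7](C1OCCO1)=[C:3]=[O:6].[CH2:1]=[O:10]>>C[C:9]1=[C:7](C2OCCO2)[C:3](=[O:6])[O:10][CH2:1][O:8]1`

`C[C:9](=[O:8])[C:7](c1cccnc1)=[C:3]=[O:6].[CH2:1]=[O:10]>>C[C:9]1=[C:7](c2cccnc2)[C:3](=[O:6])[O:10][CH2:1][O:8]1`

Taken from left to right as drawn, the one reaction is a [4+2] cycloaddition of an alpha-oxoketene with a carbonyl compound to a 1,3-dioxin-4-one and so is the other.

The single change between the two structures is the group on C7: the 1,3-dioxolan-2-yl member carries a 1,3-dioxolan-2-yl ring there, joined through the carbon between that ring's two oxygens, and the 3-pyridyl member carries a 3-pyridyl ring, joined through a carbon one atom away from the ring nitrogen. On the left-hand side of each reaction stand two molecules: the alpha-oxoketene, with C3 double-bonded to O6 and to C7, and C9 double-bonded to O8 and single-bonded to C7; and formaldehyde, with C1 double-bonded to O10. On the right-hand side of each stands one molecule with a new ring of six atoms, two of them oxygen. In both reactions O8-C1 forms and C3-O10 forms, and the ring runs C9, C7, C3, O10, C1, O8 and back to C9. O8-C9 drops to a single bond, C7-C3 drops to a single bond, and C1-O10 drops to a single bond. C9-C7 rises to a double bond. On each side the group stands directly on C7, an atom whose bonds change: between C3 and C9 in the open chain on the left-hand side, and on the new ring on the right-hand side.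

Two reaction energies within 1.0 kcal/mol of each other are too close to call; otherwise the more negative one is named as the lower; the structures of reactants and products were optimised once, in the gas phase, and both media use them; the four reaction energies are electronic energies, computed at B3LYP-D3(BJ)/def2-SVP; a reaction energy is, for both members, the difference between the separate, relaxed molecules of the two sides, left-hand side subtracted from right-hand side.

In the gas phase the 1,3-dioxolan-2-yl member shows a reaction energy of -37.0 kcal/mol, the 3-pyridyl member one of -38.4 kcal/mol: a difference of 1.4 kcal/mol, and the 3-pyridyl member lies lower.

The reaction energies in a conductor-like polarizable continuum model of acetonitrile are -36.0 kcal/mol (the 1,3-dioxolan-2-yl member) and -37.4 kcal/mol (the 3-pyridyl member); the two differ by 1.4 kcal/mol, with the 3-pyridyl member the lower.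

The difference, the 3-pyridyl member's reaction energy less the 1,3-dioxolan-2-yl member's, is itself a reaction energy: that of a formal exchange, the 3-pyridyl member's reaction run forwards and the 1,3-dioxolan-2-yl member's run backwards.

The shifts from the gas phase to the conductor-like model of acetonitrile are +1.0 kcal/mol (the 1,3-dioxolan-2-yl member) and +1.0 kcal/mol (the 3-pyridyl member); the difference is -1.4 kcal/mol both times: unchanged to the tenth.

Within the class (824 counted pairs from 468 reactions), 0.5 kcal/mol is the median size of a difference's change, 1.7 kcal/mol that of a reaction energy's shift; in eight pairs out of ten the change is 1.1 kcal/mol or less; for the 551 pairs that can be ranked in the gas phase, the ranking in the conductor-like model of acetonitrile is the same in 502, reversed in 1 and too close to call in 48; this pair is part of that count.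

For one more pair from the class, take the difference in the conductor-like model of acetonitrile to be its value in the gas phase: within 1.1 kcal/mol of that value eight times out of ten; of the 551 ranked pairs the ranking survives in 502; single reaction energies are shifted at least twice as much, 1.7 kcal/mol against 0.5 kcal/mol in the median; the accuracy of the continuum model is not what these counts test.

In this pair the difference is the same to the tenth at both settings, within the rule's 1.1 kcal/mol; and the 3-pyridyl member keeps the lower reaction energy from the gas phase to the conductor-like model of acetonitrile.

How often such an estimate holds was counted on some computed cases of the class; for further cases it may hold less often.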